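Look at the drawings before anything else, and keep your eye on what sits around the reacting atoms. The methylthio member is `C[C:4]#[N+:9][CH2-:6].CS[C:8]#[CH:7]>>CS[C:8]1=[CH:7][C:4](C)=[N:9][CH2:6]1`, and the 3-pyridyl member is `C[C:4]#[N+:9][CH2-:6].c1cncc([C:8]#[CH:7])c1>>C[C:4]1=[N:9][CH2:6][C:8](c2cccnc2)=[CH:7]1`. Both start from the same partner, `[CH2-:6][N+:9]#[C:4]C`. You can read its chain straight off: C4 carries a methyl group, N9 stands in the middle, and C6 is a methylene end. The other partner has a triple bond between C7 and C8, with a hydrogen on C7. Which bonds must form? Two: C4-C7 and C6-C8, and these close the ring. The link between C7 and C8 survives, drawn as a double bond in the product, and C4-N9 likewise drops from a triple to a double bond.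

So what has been changed? One group, on C8. The methylthio group puts a sulfur atom there, and the 3-pyridyl group puts a carbon of its nitrogen-containing ring there. That places the change directly on an atom that takes a new bond, with C7 as its neighbour. You now have two questions. What does this swap do to the barrier? And what happens at each of the two new bonds?

Start with the barrier. Here the level is ωB97M-V/def2-TZVP//B3LYP-D3(BJ)/def2-SVP in the gas phase, energies are told in electronic energy and a barrier is measured from the separated molecules, save where something else is named. In the calculation, from the methylthio member to the 3-pyridyl member the barrier in electronic energy above the separated molecules at ωB97M-V/def2-TZVP//B3LYP-D3(BJ)/def2-SVP in the gas phase goes up by 2.6 kcal/mol, from 4.8 kcal/mol to 7.4 kcal/mol.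

Now go to the transition states, and begin at the atom that carries the group. How far apart are C6 and C8? The optimised structures show 2.39 Å for C4-C7 and 2.68 Å for C6-C8 at the transition state of the methylthio member, and beside that 2.34 Å for C4-C7 and 2.68 Å for C6-C8 at the transition state of the 3-pyridyl member. Before you compare the two, one convention: the bond orders are of Wiberg's kind, in the IAO basis, at B3LYP-D3(BJ)/def2-SVP. Taking the members side by side, the two members are about the same in the C6-C8 distance, the share of its change in bond order that C4-C7 has made and the share of its change in bond order that C6-C8 has made, all at the transition state.

Then turn to the neighbour of C8. What about the distance from C7 to C4? The calculation has it that C4-C7 at the transition state of the methylthio member, 2.39 Å, is longer than that bond at the transition state of the 3-pyridyl member, 2.34 Å.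

Where on the path do these structures stand? For this pair, the transition state is early in both members.

And where does each step end, once the ring is closed? As computed, the reaction energy in electronic energy between the separate, relaxed molecules of the two sides at ωB97M-V/def2-TZVP//B3LYP-D3(BJ)/def2-SVP in the gas phase for the methylthio member, -100.2 kcal/mol, is lower than that for the 3-pyridyl member, -97.6 kcal/mol.

A second pair of barriers stands beside these numbers, for you to set against the first: the barrier in electronic energy above the separated molecules at B3LYP-D3(BJ)/def2-SVP in the gas phase for the 3-pyridyl member, 3.7 kcal/mol, is higher than that for the methylthio member, 1.9 kcal/mol.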